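The one bond to be made in `C[C:9](/[CH:5]=[C:3](/c1ccco1)[CH:2]=[CH2:6])=[C:4]=O>>C[C:9]1=[CH:5][C:3](c2ccco2)=[CH:2][CH2:6][C:4]1=O` is C4-C6, between the central ketene carbon and the methylene end of the chain, and the drawing shows no bond broken outright. As drawn, from left to right, this step is a six-electron ring closure of a dienylketene to a cyclohexa-2,4-dienone. The chain between these two ends has to be redrawn as well. C9-C5 and C3-C2 rise to double bonds, while C4-C9, C5-C3 and C2-C6 drop to single bonds. C4 keeps its oxygen and becomes a ring carbonyl carbon. C9, next to it, carries a methyl group, and C3, in the middle of the chain, carries a furan ring; C6 bears only hydrogens. How close must C6 come to C4 at the saddle point, and how far has the new bond got by then? Do the redrawn bonds of the chain change at the same pace? Does charge pass between the two ends? How high is the climb, and where does the step end?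

The calculation locates a saddle point with a single imaginary frequency of 460i cm-1. Its geometry has a C4-C6 distance of 2.23 Å at the transition state, set beside a C4-C6 distance of 1.52 Å at the product end of the path. The bond orders are of Wiberg's kind, in the IAO basis and the charges are IAO charges, at B3LYP-D3(BJ)/def2-SVP. The new link stands at a C4-C6 bond order of 0.26 at the transition state, and C4-C6 has covered 26% of the way to its product bond order. For the two bonds that end up double, the structure has a C9-C5 bond order of 1.28 and a C3-C2 bond order of 1.20. Of the bonds that end up single, the chain shows a C4-C9 bond order of 1.42, a C5-C3 bond order of 1.47 and a C2-C6 bond order of 1.64. The transition state is early, and the path runs in one stage. The ketene carbon has 0.43 e on C4 at the reactant end of the path and then 0.39 e on C4 at the transition state. The methylene end has -0.28 e on C6 at the reactant end of the path and then -0.32 e on C6 at the transition state.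

Now the energies. The level is ωB97M-V/def2-TZVP//B3LYP-D3(BJ)/def2-SVP in the gas phase and the energies are given in free energy (harmonic, 1 atm), unless something else is named; a barrier is counted from the minimum at the reactant end of the path. Across the functionals tried, the barrier in free energy (harmonic, 1 atm) above the minimum at the reactant end of the path in the gas phase, always with the saddle point and the minima on both sides as optimised at B3LYP-D3(BJ)/def2-SVP, comes to 7.2 kcal/mol at B3LYP-D3(BJ)/def2-SVP, 10.8 kcal/mol at M06-2X/6-311+G(d,p), 11.0 kcal/mol at M06-2X/def2-TZVP, 6.3 kcal/mol at PBE0-D3(BJ)/def2-SVP and 10.7 kcal/mol at ωB97M-V/def2-TZVP. A continuum medium enters as one further check: going from the gas phase to the SMD (solvation model based on density) continuum model of acetonitrile at B3LYP-D3(BJ)/def2-SVP, in electronic energy, moves the barrier, counted from the minimum at the reactant end of the path, by 0.4 kcal/mol, which counts as about the same. The step ends with a reaction energy of -30.1 kcal/mol in free energy (harmonic, 1 atm) between the minima at the two ends of the path at ωB97M-V/def2-TZVP//B3LYP-D3(BJ)/def2-SVP in the gas phase.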